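`C[C:2](=[CH2:5])[CH2:7][S@@:6](C)=[N:9]C(=O)C(F)(F)F`

The bond to be made is C5-N9 and the bond to be broken is C7-S6 in the reaction `C[C:2](=[CH2:5])[CH2:7][S@@:6](C)=[N:9]C(=O)C(F)(F)F>>C[C:2]([CH2:5][N:9](C(=O)C(F)(F)F)[S:6]C)=[CH2:7]`. As drawn, from left to right, this step is a [2,3] rearrangement of an allyl sulfilimine to an N-allyl sulfenamide. In the sulfilimine on the left, S6 bears a methyl group, the methylene carbon C7 and, through a double bond, N9. N9 carries a trifluoroacetyl group, with the carbonyl carbon of that group joined directly to the nitrogen. C7 is bonded to C2, and C2 bears a methyl group and a double bond to the terminal methylene carbon C5. The sulfur on the left is drawn with a defined configuration, and the right-hand side is drawn with no stereocentre. In the sulfenamide on the right, N9 has three single bonds: to the carbonyl carbon, to S6 and to C5. S6 is two-coordinate, with the methyl group and N9 as its partners. C5 is a methylene carbon between N9 and C2, and C7 is the terminal methylene carbon. The sulfur-nitrogen link is drawn double on the left and single on the right. C2-C7 rises to a double bond, and C5-C2 drops to a single bond. One set of geometries, optimised at B3LYP-D3(BJ)/def2-SVP, serves both levels; a reaction energy is the difference between the reactant and the product, each at its lowest located minimum; electronic energies in the gas phase are used throughout. This step's reaction energy reads -17.7 kcal/mol at M06-2X/def2-TZVP and -16.5 kcal/mol at ωB97M-V/def2-TZVP; that is a shift of +1.2 kcal/mol. In this class, with 70 steps counted, the shift has its median at +1.2 kcal/mol; +0.4 kcal/mol to +1.8 kcal/mol holds eight of ten; this step, one of those counted, lies inside that span. As to a further step of the class, the class's rule gives that step's reaction energy at ωB97M-V/def2-TZVP as the one at M06-2X/def2-TZVP plus 1.2 kcal/mol; 0.8 kcal/mol is the margin (how far that span reaches from its median); that margin is on the change of level alone; the margin, 0.8 kcal/mol, is more than half of the median's 1.2 kcal/mol: the rule tells which way the reaction energy shifts rather than by how much. On this step -17.7 kcal/mol plus 1.2 kcal/mol gives -16.5 kcal/mol, which is the value computed at ωB97M-V/def2-TZVP to the tenth; without the median shift the two values lie 1.2 kcal/mol apart.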